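What happens in `n1cc(N(C[CH:8]=[CH2:9])C(=O)C(=O)Nc2ccc(Cl)cc2)[c:3]n1CC>>[CH:8]1[CH2:9][c:3]2c(N(C(C(=O)Nc3ccc(Cl)cc3)=O)C1)cnn2CC`, and what is the barrier?

Let us begin with the bonds. C9-C3 forms, and as drawn no bond breaks. C9-C8 falls to a single bond. The radical centre is drawn on C3 in the reactant and on C8 in the product.

What happens here is an attack of an aryl radical on an allyl group that makes a six-membered ring.

Now look at what surrounds the reacting atoms. C3 is a ring carbon, bonded to the nitrogen that bears the ethyl group and to the ring carbon that bears the amide nitrogen. That amide nitrogen carries the allyl group and a chain of two carbonyl groups leading to a second amide on a chlorophenyl ring. C9 is the terminal methylene of the allyl group, and C8 is its inner carbon, bonded to the methylene group next to the nitrogen.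

Two questions about the geometry come up. How far apart are C9 and C3 at the saddle? And how much has the double bond stretched there?

For the double bond of the drawn reactant, the computation shows a C9-C8 separation of 1.32 Å at the start of the path. For the new bond it has a C9-C3 distance of 2.34 Å at the saddle point, alongside C9-C8 measuring 1.35 Å at the saddle. The closed ring shows C9-C3 measuring 1.49 Å at the end of the path, alongside C9-C8 measuring 1.49 Å at the product end.

What is the barrier, and how does the energy of the product compare with that of the reactant? For the energies, barriers start from the minimum on the reactant side, as gas-phase free energy (298 K, 1 atm, Grimme's treatment of low modes). OrbMol v2 (a neural network potential) provided both geometries and energies. The closure has a barrier of 4.6 kcal/mol. The step comes with a -43.0 kcal/mol reaction energy, from one end of the path to the other. The path was followed from a single starting conformer. The potential aims to copy ωB97M-V in def2-TZVPD.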